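`CC(=O)O[C:4]1=[C:1](C)[CH2:7][O:2][C:6](=O)[CH2:3]1>>CC(=O)O[C:4]([C:1](C)=[CH2:7])=[CH2:3].O=[C:6]=[O:2]`

`C[C:1]1=[C:4](Br)[CH2:3][C:6](=O)[O:2][CH2:7]1>>C[C:1]([C:4](Br)=[CH2:3])=[CH2:7].O=[C:6]=[O:2]`

Each of the two reactions drawn here, read from left to right, is a retro-hetero-Diels-Alder loss of carbon dioxide from a 3,6-dihydro-2-pyranone to a diene.

Same in both the acetoxy member and the bromo member: a six-membered ring that runs C1, C7, O2, C6, C3, C4 and back to C1. C6 carries the carbonyl oxygen and is bonded to ring oxygen O2, so the ester unit lies inside the ring. C1 and C4 share the ring's carbon-carbon double bond, C1 carries a methyl group, and C3 and C7 are the two ring methylene carbons. Reaction notes, valid for both: two bonds break, C3-C6 and C7-O2. As drawn, C3-C4 and C1-C7 each rise to a double bond, O2-C6 rises to a double bond, and C4-C1 drops to a single bond. The one group that changes stands on C4: an acetoxy group, attached through its oxygen, in the acetoxy member, and a bromine atom in the bromo member. C4 has neither of the two breaking bonds on it. It stands directly next to C3, which is an end of the breaking bond C3-C6. Products in each member: carbon dioxide, made of C6, O2 and the carbonyl oxygen, and a diene running C3, C4, C1, C7, with methylene ends at C3 and C7 and the methyl group still on C1.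

Two barriers that lie 1.0 kcal/mol or less apart count as too close to call; each structure is the one optimised at B3LYP-D3(BJ)/def2-SVP, whatever the level of its energy; either member's barrier starts from the reactant at its lowest located minimum; all barriers here are electronic energies in the gas phase.

At M06-2X/def2-TZVP the calculation gives 46.2 kcal/mol for the acetoxy member and 48.4 kcal/mol for the bromo member; between the two lies a gap of 2.2 kcal/mol, the acetoxy member being the lower.

The acetoxy member comes to a barrier of 44.5 kcal/mol at ωB97M-V/def2-TZVP, the bromo member to one of 46.8 kcal/mol: the two lie 2.3 kcal/mol apart, and the acetoxy member has the lower barrier.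

From M06-2X/def2-TZVP to ωB97M-V/def2-TZVP the acetoxy member's barrier moves by -1.7 kcal/mol and the bromo member's by -1.6 kcal/mol; the bromo member's barrier less the acetoxy member's makes a gap of +2.2 kcal/mol before the change and of +2.3 kcal/mol after, a move of 0.1 kcal/mol.

Over 387 counted pairs, made of 306 reactions of this class, barriers move by 1.5 kcal/mol in the median, gaps by 0.2 kcal/mol, each taken without its sign; in eight of ten pairs the gap moves by 0.4 kcal/mol at most; 255 of the pairs have a gap that is called at M06-2X/def2-TZVP: at ωB97M-V/def2-TZVP the order is kept in 243 of these, turned round in none and too close to call in 12; the count takes in this pair too.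

If a further pair of this class is in question, carry the gap over from M06-2X/def2-TZVP to ωB97M-V/def2-TZVP unchanged and allow 0.4 kcal/mol, which covers eight cases of ten; a single barrier is another matter: its median move, 1.5 kcal/mol, is at least twice the gap's, 0.2 kcal/mol; these numbers are on the change of level alone, not on how true either level is.

With 0.1 kcal/mol, the move of this pair's gap lies within the allowance of 0.4 kcal/mol; the order of the two holds, with the acetoxy member the lower at M06-2X/def2-TZVP as at ωB97M-V/def2-TZVP.

How often such an estimate holds was counted on some computed cases of the class; for further cases it may hold less often.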